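`Fc1c(F)c(F)c([N:6]=[N+:3]=[N-:1])c(F)c1F.C/[CH:5]=[CH:4]\[N+](=O)[O-]`

Five atoms make up the ring in which the bonds change: N1, N3 and N6 of the azide, C4 and C5 of the alkene. Count them again on the drawing, three nitrogens and two carbons. The reaction as drawn is `Fc1c(F)c(F)c([N:6]=[N+:3]=[N-:1])c(F)c1F.C/[CH:5]=[CH:4]\[N+](=O)[O-]>>C[C@H:5]1[N:1]=[N:3][N:6](c2c(F)c(F)c(F)c(F)c2F)[C@H:4]1[N+](=O)[O-]`. As drawn, from left to right, this step is a 1,3-dipolar cycloaddition of an azide to an alkene.

Take the left side atom by atom. N6 carries the pentafluorophenyl ring, N3 stands in the middle of the azide with a formal plus charge, and N1 stands at its terminus with a formal minus charge. C4 carries the nitro group, C5 carries the methyl group, and a double bond joins the two carbons. Now the right side. N6 is bonded to C4 and N1 is bonded to C5, so a ring closes. Two bonds form, N6-C4 and N1-C5. N6-N3 drops to a single bond, and C4-C5 drops to a single bond. N1-N3 is drawn double on both sides. The nitro group stays on C4 across the arrow, the methyl group stays on C5, and the pentafluorophenyl ring stays on N6.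

Numbers come next, and their terms need stating: the level is B3LYP-D3(BJ)/def2-SVP in the gas phase, the energies are given in electronic energy and a barrier is counted from the complex of the two partners, unless something else is named. By bond order is meant the Wiberg bond order in the IAO basis, by charge the IAO charge. Along the path the bonds change in one stage.

The drawing shows only the two ends. Where between them does the transition state lie? The transition state comes at 44% of the stretch of the path in which the bonds change. What do N6-C4 and N1-C5 look like at that point? At 44% of the stretch of the path in which the bonds change, the electronic energy at B3LYP-D3(BJ)/def2-SVP in the gas phase is 20.8 kcal/mol above the complex of the two partners, with N6-C4 at 2.15 Å (bond order 0.31), N1-C5 at 1.99 Å (0.45).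

How high is that saddle point, counted as a barrier? The calculation gives a 20.8 kcal/mol barrier in electronic energy above the complex of the two partners at B3LYP-D3(BJ)/def2-SVP in the gas phase. Beside it stands a 23.7 kcal/mol barrier in electronic energy above the complex of the two partners at ωB97M-V/def2-TZVP//B3LYP-D3(BJ)/def2-SVP in the gas phase.

A place on the stretch is one measure, and a sceptic wants the other as well. How far have the bond changes come at the transition state? Judged by how far the bond changes have come at the transition state, 38% on average (under 40% early, over 60% late), the transition state is early; the per cent of the stretch says where it lies on the way, which is another measure.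

Now go on towards the product side. What do N6-C4 and N1-C5 look like close to the close of the stretch? At 99% of the stretch of the path in which the bonds change, the electronic energy at B3LYP-D3(BJ)/def2-SVP in the gas phase is 7.6 kcal/mol below the complex of the two partners, with N6-C4 at 1.52 Å (bond order 0.92), N1-C5 at 1.49 Å (0.97). At 99% of that stretch the path is not yet at its end: the energy there lies 11.3 kcal/mol above the minimum at the product end of the path. The calculation finds a reaction energy that comes to -18.9 kcal/mol in electronic energy between the minima at the two ends of the path at B3LYP-D3(BJ)/def2-SVP in the gas phase. B3LYP-D3(BJ)/def2-SVP puts this step's reaction energy too high: on the same geometries ωB97M-V/def2-TZVP gives -26.7 kcal/mol.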